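The drawn step `C/[N:8]=[CH:2]/[CH-:4][N+:6]#[C:5]c1ccc(Cl)cc1>>C[n:8]1[cH:2][cH:4][n:6][c:5]1-c1ccc(Cl)cc1` carries a methyl group on N8 and a chlorophenyl group on C5, the two atoms that are to bond. N8 is joined by a double bond to C2, which bears one hydrogen. C2 is joined to C4, which also bears one hydrogen and the formal negative charge. C4 is joined to N6, which holds the formal positive charge and a triple bond to C5. The open chain thus runs from N8 through C2, C4 and N6 to C5, and the ends of this five-atom chain are the atoms of the new bond. C5-N8 forms. The product has a five-membered ring of two nitrogens and three carbons, with the methyl group still on N8, the chlorophenyl group still on C5 and no formal charges left.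

As drawn, from left to right, this step is a ring closure of a C-imidoyl nitrile ylide to an imidazole.

The saddle point and the minima on both sides were optimised at B3LYP-D3(BJ)/def2-SVP, and every other level here is a single point on those structures. Here the level is B3LYP-D3(BJ)/def2-SVP in the gas phase, energies are told in electronic energy and a barrier is measured from the reactant at its lowest located minimum, save where something else is named. How high is the barrier to this closure? What does each level give for the same saddle point, what reaction energy goes with it, and how far does each barrier stand from the value on the geometry's own level?

The closure of C5-N8 faces a barrier that comes to 2.1 kcal/mol in electronic energy above the reactant at its lowest located minimum at B3LYP-D3(BJ)/def2-SVP in the gas phase. The first single point returns a barrier that comes to 3.3 kcal/mol in electronic energy above the reactant at its lowest located minimum at B3LYP/6-31G(d)//B3LYP-D3(BJ)/def2-SVP in the gas phase. The second yields a barrier that comes to 2.4 kcal/mol in electronic energy above the reactant at its lowest located minimum at B3LYP-D3(BJ)/6-31G(d)//B3LYP-D3(BJ)/def2-SVP in the gas phase. A third brings a barrier that comes to 1.6 kcal/mol in electronic energy above the reactant at its lowest located minimum at PBE0-D3(BJ)/def2-SVP//B3LYP-D3(BJ)/def2-SVP in the gas phase. The fourth comes to a barrier that comes to 2.5 kcal/mol in electronic energy above the reactant at its lowest located minimum at M06-2X/6-311+G(d,p)//B3LYP-D3(BJ)/def2-SVP in the gas phase. The fifth gives a barrier that comes to 3.0 kcal/mol in electronic energy above the reactant at its lowest located minimum at ωB97X-D/6-311+G(d,p)//B3LYP-D3(BJ)/def2-SVP in the gas phase.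

Now the reaction energies. The optimised minima give a reaction energy of -58.4 kcal/mol in electronic energy between the reactant and the product, each at its lowest located minimum at B3LYP-D3(BJ)/def2-SVP in the gas phase. The first single point returns a reaction energy of -55.9 kcal/mol in electronic energy between the reactant and the product, each at its lowest located minimum at B3LYP/6-31G(d)//B3LYP-D3(BJ)/def2-SVP in the gas phase. The second yields a reaction energy of -58.3 kcal/mol in electronic energy between the reactant and the product, each at its lowest located minimum at B3LYP-D3(BJ)/6-31G(d)//B3LYP-D3(BJ)/def2-SVP in the gas phase. A third brings a reaction energy of -65.9 kcal/mol in electronic energy between the reactant and the product, each at its lowest located minimum at PBE0-D3(BJ)/def2-SVP//B3LYP-D3(BJ)/def2-SVP in the gas phase. The fourth comes to a reaction energy of -65.3 kcal/mol in electronic energy between the reactant and the product, each at its lowest located minimum at M06-2X/6-311+G(d,p)//B3LYP-D3(BJ)/def2-SVP in the gas phase. The fifth gives a reaction energy of -65.2 kcal/mol in electronic energy between the reactant and the product, each at its lowest located minimum at ωB97X-D/6-311+G(d,p)//B3LYP-D3(BJ)/def2-SVP in the gas phase.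

Each barrier can now be set beside the value from the geometry's own level, in the same order. For the first single point, with B3LYP-D3(BJ)/def2-SVP as the reference, B3LYP/6-31G(d)//B3LYP-D3(BJ)/def2-SVP gives a barrier, counted from the reactant at its lowest located minimum, that is 1.2 kcal/mol higher, in electronic energy in the gas phase. For the second, with B3LYP-D3(BJ)/def2-SVP as the reference, B3LYP-D3(BJ)/6-31G(d)//B3LYP-D3(BJ)/def2-SVP moves the barrier, counted from the reactant at its lowest located minimum, by no more than 0.3 kcal/mol, in electronic energy in the gas phase: the two values count as about the same. For the third, with B3LYP-D3(BJ)/def2-SVP as the reference, PBE0-D3(BJ)/def2-SVP//B3LYP-D3(BJ)/def2-SVP moves the barrier, counted from the reactant at its lowest located minimum, by no more than 0.5 kcal/mol, in electronic energy in the gas phase: the two values count as about the same. For the fourth, with B3LYP-D3(BJ)/def2-SVP as the reference, M06-2X/6-311+G(d,p)//B3LYP-D3(BJ)/def2-SVP moves the barrier, counted from the reactant at its lowest located minimum, by no more than 0.4 kcal/mol, in electronic energy in the gas phase: the two values count as about the same. For the fifth, with B3LYP-D3(BJ)/def2-SVP as the reference, ωB97X-D/6-311+G(d,p)//B3LYP-D3(BJ)/def2-SVP moves the barrier, counted from the reactant at its lowest located minimum, by no more than 0.9 kcal/mol, in electronic energy in the gas phase: the two values count as about the same.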